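Two esters of acetic acid are compared here, and they differ in one group. The acetyl(methyl)amino member is `C[C:1](=[O:5])[O:2][CH2:6][C@@H:8](C)N(C)C(C)=O`; the trifluoromethyl member is `C[C:1](=[O:5])[O:2][CH2:6][C@H:8](C)C(F)(F)F`. In each, the acetate oxygen O2 is bonded to the methylene carbon C6, and C6 is bonded to C8. C8 carries H8, a methyl group and the group that varies. The varied group sits directly on a reacting atom, and it is next to C6.

The elimination as drawn for the acetyl(methyl)amino member is `CC(=O)N(C)[C@H:8](C)[CH2:6][O:2][C:1](C)=[O:5]>>C[C:1]([OH:5])=[O:2].CC(=O)N(C)[C:8](C)=[CH2:6]`. The carbonyl oxygen O5 takes H8 from C8: H8-O5 forms; H8-C8 and C6-O2 break. C8-C6 rises to a double bond, O2-C1 rises to a double bond, and C1-O5 drops to a single bond. At the transition state the reacting atoms form a ring of six atoms. The varied group stays on C8 in the alkene, `C=C(C)N(C)C(C)=O` or `C=C(C)C(F)(F)F`.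

The forecaster reasoned that the nitrogen lone pair of the acetyl(methyl)amino group would conjugate with the double bond developing at C8. The transition state was expected to profit from that donation already. The trifluoromethyl group was expected to pull electron density away from C8 and from the forming double bond. The forecaster thought that the alkene bearing the trifluoromethyl group would be comparatively unstabilised. The forecaster concluded that the acetyl(methyl)amino member would have the lower barrier and that the gap between the two would be clear.

Barriers are counted from the reactant at its lowest located minimum; unless something else is named they are given in electronic energy, in the gas phase, at ωB97M-V/def2-TZVP//B3LYP-D3(BJ)/def2-SVP. The blind forecast that the acetyl(methyl)amino member would have the lower barrier does not hold: the barrier in electronic energy above the reactant at its lowest located minimum at ωB97M-V/def2-TZVP//B3LYP-D3(BJ)/def2-SVP in the gas phase for the acetyl(methyl)amino member, 54.0 kcal/mol, is higher than that for the trifluoromethyl member, 51.2 kcal/mol. As for the size of the difference, the blind forecast of 5.0 kcal/mol for the gap by which the acetyl(methyl)amino member would lie below the other, both barriers taken in electronic energy above the reactant at its lowest located minimum at ωB97M-V/def2-TZVP//B3LYP-D3(BJ)/def2-SVP in the gas phase, came out 7.8 kcal/mol too large. In the calculation, the barrier in electronic energy above the reactant at its lowest located minimum at ωB97M-V/def2-TZVP//B3LYP-D3(BJ)/def2-SVP in the gas phase of the trifluoromethyl member lies 2.8 kcal/mol below that of the acetyl(methyl)amino member.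

The question now moves to the transition states of the two members. Charges are IAO charges and bond orders are Wiberg bond orders in the IAO basis, at B3LYP-D3(BJ)/def2-SVP. The varied group stands on C8. The bond to ask about next is H8-C8. The share of its change in bond order that H8-C8 has made at the transition state of the acetyl(methyl)amino member, 51%, is smaller than that at the transition state of the trifluoromethyl member, 60%. For the hydrogen in transit, at the transition state of the acetyl(methyl)amino member, H8-C8 and H8-O5 are about equally far along. From C8 the eye moves one atom along the ring to C6 and its bond to O2. The share of its change in bond order that C6-O2 has made at the transition state of the acetyl(methyl)amino member, 65%, is larger than that at the transition state of the trifluoromethyl member, 51%. The new bond to hydrogen and the methylene carbon come next. The two members are about the same in the share of its change in bond order that H8-O5 has made and the charge on C6, all at the transition state. Seen along the whole path, the transition state is central in both members. At the end of the step stand acetic acid and the two alkenes. The reaction energy in electronic energy between the separate, relaxed molecules of the two sides at ωB97M-V/def2-TZVP//B3LYP-D3(BJ)/def2-SVP in the gas phase for the acetyl(methyl)amino member, 17.4 kcal/mol, and that for the trifluoromethyl member, 17.4 kcal/mol, are about the same.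

That leaves the charges on the reacting atoms, with C8, the atom that bears the varied group, as the place to begin. The charge on C8 at the transition state of the trifluoromethyl member, -0.25 e, is more negative than that at the transition state of the acetyl(methyl)amino member, -0.06 e. Across the ring, the charge on O5 at the transition state of the acetyl(methyl)amino member, -0.50 e, is more negative than that at the transition state of the trifluoromethyl member, -0.45 e. The third atom to read is O2, where the charge on O2 at the transition state of the trifluoromethyl member, -0.42 e, is more positive than that at the transition state of the acetyl(methyl)amino member, -0.47 e. Does the charge on O2 at the transition state go along with the barrier in this pair?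

In this pair the lower barrier in electronic energy above the reactant at its lowest located minimum at ωB97M-V/def2-TZVP//B3LYP-D3(BJ)/def2-SVP in the gas phase goes with the less negative charge on O2 at the transition state.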